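Take the structures as drawn and ask which groups sit on the reacting atoms: `C[Si](C)(C)C[N:8]=[N+:7]=[N-:3].FC(F)(F)[C:2]#[N:9]>>C[Si](C)(C)C[n:8]1[n:7][n:3][n:9][c:2]1C(F)(F)F`. The step drawn here, read from left to right, is a 1,3-dipolar cycloaddition of an organic azide to a cyano group.

What sits on the azide? You read a chain of three nitrogens, N8, N7 and N3. N8 carries a methylene carbon, and that carbon carries a silicon atom with three methyl groups. N7, in the middle of the chain, bears the formal plus charge and has no substituent. N3, at the open end, bears the formal minus charge and has no substituent either.

And the other molecule? Its cyano group has C2 and N9, joined by a triple bond. C2 carries a trifluoromethyl group, and N9 has nothing beyond C2.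

Which bonds must form? You join the two ends of the azide chain to the two ends of the cyano group, and two bonds form: N8-C2 and N3-N9. C2-N9 is then a triple bond no longer.

What is new in the product? It has a five-membered ring of four nitrogens and one carbon, and its drawing has lost both formal charges. N8 now bears C2 as well as the methylene carbon, N9 bears N3, and C2 bears N8, N9 and the trifluoromethyl group.

The two barriers are taken from the separated molecules; one level serves throughout, B3LYP-D3(BJ)/def2-SVP, for geometries and harmonic frequencies too; free energies are for ideal gases at 1 atm each, 298.15 K; in this class two molecules meet at the saddle point. From electronic to Gibbs free energy a barrier adds three changes: zero-point energy, thermal enthalpy, and entropy times minus the temperature. +12.5 kcal/mol: that is the correction of this step, whose barrier is 10.8 kcal/mol in electronic energy and 23.3 kcal/mol in free energy. Taken alone the entropy term amounts to +12.0 kcal/mol; joining two freely moving molecules into one unit at the saddle point trades translation and rotation for vibration. 31 steps of the class are counted: their median correction is +13.6 kcal/mol, and four of five run from +12.8 kcal/mol to +14.3 kcal/mol; this step's correction lies under that range. Once 13.6 kcal/mol was added, the electronic barrier came within the margin, 0.8 kcal/mol, of the barrier in free energy in at least four of five counted steps; estimate a further step likewise. This step's own sum, 24.4 kcal/mol, misses the computed 23.3 kcal/mol by 1.1 kcal/mol: outside the margin.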